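Bonds to make and break, read off `CCC[C:8]#[N+:4][CH-:1]/[C:3](C)=[N:6]/C>>CCC[c:8]1[n:4][cH:1][c:3](C)[n:6]1C`: C8-N6 has to be made, and no bond is broken outright. As drawn, from left to right, this step is a ring closure of a C-imidoyl nitrile ylide to an imidazole. The reactant is an open chain with formal charges on two neighbouring atoms: N4 carries the plus charge, and C1, which bears one hydrogen, carries the minus charge. C8 bears a propyl chain and is triply bonded to N4. N4 is joined to C1 and C1 to C3. C3 bears a methyl group and is double-bonded to N6, which carries a second methyl group. Making C8-N6 reorganises the chain's other bonds. C8-N4 drops from a triple to a double bond. C1-C3 rises to a double bond. C3-N6 drops to a single bond. The product `CCC[c:8]1[n:4][cH:1][c:3](C)[n:6]1C` is a five-membered ring of C8, N4, C1, C3 and N6, with C8 flanked by both nitrogens. N4 and C1 carry no formal charge in it. A barrier is counted from the reactant at its lowest located minimum; barriers are told in electronic energy, at B3LYP-D3(BJ)/def2-SVP; a solvent model enters by single points alone, on the geometries optimised in the gas phase. In the gas phase this step's barrier is 2.3 kcal/mol; in a conductor-like polarizable continuum model of toluene it is 2.7 kcal/mol: a change of +0.4 kcal/mol. With 64 steps of this class counted, the shift of the barrier has +0.5 kcal/mol as its median and +0.2 kcal/mol to +0.8 kcal/mol as the span of eight in ten; this step is one of the counted; it lies within that span. If a further step of this class is in question, add 0.5 kcal/mol to its barrier in the gas phase to estimate the one in the conductor-like model of toluene; the margin on that is 0.3 kcal/mol, the farthest that the span runs from its median; what the margin covers is the shift's spread among the counted steps, not a model's error; with 0.3 kcal/mol of margin on 0.5 kcal/mol, eight cases of ten share the sign of the shift, while its size runs from +0.2 kcal/mol to +0.8 kcal/mol. For the step at hand, 2.3 kcal/mol plus 0.5 kcal/mol gives 2.8 kcal/mol; in the conductor-like model of toluene the calculation finds 2.7 kcal/mol, and that leaves 0.1 kcal/mol, inside the margin; the barrier in the gas phase, left as it is, lies 0.4 kcal/mol from the value computed in the conductor-like model of toluene.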